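Student: What has to change to get from one side of `C[SiH:5](C)[C:7](c1ccc(C(F)(F)F)cc1)=[O:8]>>C[SiH:5](C)[O:8][C:7]c1ccc(C(F)(F)F)cc1` to the other?

Tutor: Start with the bonds that have to be made and broken: Si5-O8 forms and Si5-C7 breaks. The step drawn here, read from left to right, is a 1,2-shift of silicon from carbon to oxygen in an acylsilane.

Take the left-hand molecule atom by atom. C7 and O8 form a carbonyl group, with a double bond between them, and O8 has C7 as its one neighbour. C7 has three neighbours: O8, Si5 and a carbon of a benzene ring. Si5 has four neighbours: C7, two methyl groups and one hydrogen. The ring has six carbons, and a trifluoromethyl group stands on the ring carbon para to C7.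

Now take the right-hand molecule, an isomer of the left-hand one with neither side carrying a formal charge. Its chain of connections runs from Si5 through O8 to C7, and O8 now has two neighbours. C7-O8 drops to a single bond. C7 is left with two neighbours, O8 and the ring carbon, and it carries no hydrogen, which makes it a carbene carbon. Count the bonds drawn at C7: four on the left, with the double bond counted as two, and two on the right. At O8 the count is two on each side, as one double bond on the left and two single bonds on the right. On Si5, O8 stands in the place that C7 held.

One set of geometries, optimised at B3LYP-D3(BJ)/def2-SVP, serves both levels; reaction energies are differences between the reactant and the product, each at its lowest located minimum; all energies are electronic energies in the gas phase. From B3LYP/def2-SVP to B3LYP-D3(BJ)/def2-SVP this step's reaction energy goes from 28.4 kcal/mol to 30.6 kcal/mol; the shift is +2.2 kcal/mol. Over 105 counted steps of this class, the shift has its median at +1.8 kcal/mol; +0.9 kcal/mol to +2.8 kcal/mol holds eight of ten; this step is among those counted and lies inside that span. As to a further step of the class, add 1.8 kcal/mol to the value at B3LYP/def2-SVP, and the result estimates that step's reaction energy at B3LYP-D3(BJ)/def2-SVP, give or take 1.0 kcal/mol, that span's farthest reach from its median; that margin is on the change of level alone. On this step: 28.4 kcal/mol plus 1.8 kcal/mol gives 30.2 kcal/mol, where B3LYP-D3(BJ)/def2-SVP gives 30.6 kcal/mol, a gap of 0.4 kcal/mol, inside the margin.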